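`COC(=O)[C@@]1(NC(C)=O)C[C@@H:6]2[N:4]=[N:1][C@H:2]1[CH:9]=[N:3]2>>COC(=O)[C@@]1(NC(C)=O)C[CH:6]=[N:3][CH:9]=[CH:2]1.[N:1]#[N:4]`

`CC[C@]1(C(=O)OC)C[C@@H:6]2[N:4]=[N:1][C@H:2]1[CH:9]=[N:3]2>>CC[C@]1(C(=O)OC)C[CH:6]=[N:3][CH:9]=[CH:2]1.[N:1]#[N:4]`

Each of the two reactions drawn here, read from left to right, is a retro-Diels-Alder loss of dinitrogen from the bridged adduct of an azine and an alkene or allene.

Same in the acetamido member and the ethyl member: the bridged core, the methyl ester group and every atom that reacts. Core: two bridgehead carbons joined by three bridges of two atoms each. With labels, the bridgeheads are C2 and C6. One bridge is N1 and N4, joined by a double bond. Another is C9 and N3, also joined by a double bond, with C9 on C2 and N3 on C6. The third is a quaternary carbon on C2 and a methylene carbon on C6.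

Bond changes, identical for both members: C2-N1 breaks and N4-C6 breaks. No new bond forms between atoms that were apart. Then C6-N3 rises to a double bond, C2-C9 rises to a double bond, N1-N4 rises to a triple bond and N3-C9 drops to a single bond. N1 and N4 leave as dinitrogen, which is one product of each reaction. The other product is a six-membered ring with one nitrogen atom and two double bonds.

The one difference: the quaternary carbon holds the methyl ester group in both, and its other substituent is the acetamido group, attached through nitrogen, in the acetamido member and the ethyl group in the ethyl member. That carbon keeps all its bonds and is bonded directly to C2, one of the atoms that lose a bond. So the changed group sits next to a reacting atom, with the methylene carbon lying between its carbon and C6.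

A gap is called only where it is larger than 1.0 kcal/mol; the numbers compared are electronic energies at B3LYP-D3(BJ)/def2-SVP; the energies in both media rest on the geometries optimised in the gas phase; a barrier means, for both members, the height above the reactant at its lowest located minimum.

In the gas phase the calculation gives 7.0 kcal/mol for the acetamido member and 8.1 kcal/mol for the ethyl member; between the two lies a gap of 1.1 kcal/mol, the acetamido member being the lower.

The acetamido member comes to a barrier of 9.1 kcal/mol in a conductor-like polarizable continuum model of acetonitrile, the ethyl member to one of 9.8 kcal/mol: 0.7 kcal/mol apart, and so too close to call.

Between the gas phase and the conductor-like model of acetonitrile the two barriers move by +2.1 kcal/mol (the acetamido member) and +1.7 kcal/mol (the ethyl member); with its sign, as the ethyl member's barrier less the acetamido member's, the gap reads +1.1 kcal/mol and then +0.7 kcal/mol: a move of 0.4 kcal/mol.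

For the 416 pairs counted in this class, which 385 reactions make up, the sizes of the moves have these medians: 1.7 kcal/mol for a barrier, 0.1 kcal/mol for a gap; for eight of ten gaps the move is 0.3 kcal/mol or less; 71 of the pairs have a gap that is called in the gas phase: in the conductor-like model of acetonitrile the order is kept in 44 of these, turned round in none and too close to call in 27; this pair is one of those counted.

With a further pair of the class in view, the estimate of the gap in the conductor-like model of acetonitrile is the gap in the gas phase, to within 0.3 kcal/mol in eight cases of ten; against a gap's 0.1 kcal/mol, a barrier's own median move is 1.7 kcal/mol: twice as much or more; these numbers are on the change of medium alone, not on how true the continuum model is.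

Here the gap moves by 0.4 kcal/mol, which is beyond the allowance of 0.3 kcal/mol; the pair's order, called in the gas phase, comes too close to call in the conductor-like model of acetonitrile.

How often such an estimate holds was counted on some computed cases of the class; for further cases it may hold less often.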